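Read as drawn, the groups on and next to the reacting atoms are a methyl ester, a lactone and a thienyl group: `COC(=O)[C:8]1=[CH:9][C@@H:2]2[C@@H](c3cccs3)C[C@H:3]1[O:5][C:6]2=O>>COC(=O)[C:8]1=[CH:3]C[C@H](c2cccs2)[CH:2]=[CH:9]1.O=[C:6]=[O:5]`. As drawn, from left to right, this step is a retro-Diels-Alder loss of carbon dioxide from the bicyclic adduct of a 2-pyrone and an alkene. In the reactant, C8 bears the methyl ester group and is double-bonded to C9, which carries one hydrogen. C8 is bonded to C3, and C9 is bonded to C2. C2 and C3 are the two bridgeheads, each with one hydrogen. C2 holds the lactone carbonyl carbon C6, and C3 holds the ring oxygen O5; O5 and C6 are bonded to each other and form a two-atom bridge. The third bridge joins C2 to C3 through two saturated carbons: the one bonded to C2 bears the thienyl group, and the one bonded to C3 is a methylene. The reactant is a six-membered carbocycle spanned by the lactone bridge. Two bonds break, C2-C6 and C3-O5. O5-C6 rises to a double bond in the carbon dioxide. In the cyclohexadiene product, C2-C9 rises to a double bond, C8-C3 rises to a double bond, and C9-C8 drops to a single bond. C2, C3 and the thienyl-bearing carbon are drawn as stereocentres in the reactant; in the product, C2 and C3 are alkene carbons with one hydrogen each, and the thienyl-bearing carbon is the one stereocentre drawn. Each barrier stands above the reactant at its lowest located minimum; every structure stays as optimised in the gas phase; a solvent model changes the energy alone; one level serves throughout, B3LYP-D3(BJ)/def2-SVP, and the energies are electronic. In a conductor-like polarizable continuum model of acetonitrile this step's barrier is 31.1 kcal/mol; in the SMD (solvation model based on density) continuum model of acetonitrile it is 31.3 kcal/mol, a shift of +0.2 kcal/mol with the change of model. Among the steps counted for the class, 400 in all, the shift of the barrier has +0.3 kcal/mol as its median and +0.1 kcal/mol to +0.4 kcal/mol as the span of eight in ten; this step, itself counted, lies within that span. When a further step of the class is taken up, the estimate of the barrier in the SMD model of acetonitrile is the value in the conductor-like model of acetonitrile plus 0.3 kcal/mol, in most cases within 0.2 kcal/mol, the farthest that the span runs from its median; what the margin covers is the shift's spread among the counted steps, not a model's error; more than half of the median shift is margin here (0.2 kcal/mol of 0.3 kcal/mol): the direction carries to a further step, the size much less so. Taking this step as the case, 31.1 kcal/mol plus 0.3 kcal/mol is 31.4 kcal/mol; computed in the SMD model of acetonitrile, the barrier is 31.3 kcal/mol, and that leaves 0.1 kcal/mol, inside the margin; the barrier in the conductor-like model of acetonitrile, left as it is, lies 0.2 kcal/mol from the value computed in the SMD model of acetonitrile.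

How often such an estimate holds was counted on some computed cases of the class; for further cases it may hold less often.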